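`F[C:9]([CH:1]=[CH2:7])=[CH2:6].C[C:2]#[C:5]C#N>>C[C:2]1=[C:5](C#N)[CH2:6][C:9](F)=[CH:1][CH2:7]1`

`Br[C:9]([CH:1]=[CH2:7])=[CH2:6].C[C:2]#[C:5]C#N>>C[C:2]1=[C:5](C#N)[CH2:6][C:9](Br)=[CH:1][CH2:7]1`

Each of the two reactions drawn here, read from left to right, is a Diels-Alder reaction with an alkyne as the dienophile.

Same in the fluoro member and the bromo member: the alkyne `C[C:2]#[C:5]C#N`, with a methyl group on C2 and a cyano group on C5, and the four-carbon chain of the diene, C6, C9, C1 and C7. In that chain, the double bonds C9-C6 and C7-C1 are joined through the single bond C1-C9. Two bonds form in each reaction, C7-C2 and C6-C5, and these link the two ends of the diene to the two alkyne carbons. No bond breaks outright. As drawn, C9-C6 drops to a single bond, C7-C1 drops to a single bond, C1-C9 rises to a double bond and C2-C5 drops to a double bond.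

The one group that changes is the halogen on C9: fluorine in the fluoro member, bromine in the bromo member. C9 takes part in neither new bond; it sits right next to C6, a carbon that does. Products: `C[C:2]1=[C:5](C#N)[CH2:6][C:9](F)=[CH:1][CH2:7]1` for the fluoro member and `C[C:2]1=[C:5](C#N)[CH2:6][C:9](Br)=[CH:1][CH2:7]1` for the bromo member. Each is a six-membered carbon ring with double bonds at C2-C5 and C1-C9 and methylene carbons at C6 and C7, with the halogen still on C9.

Either member's barrier starts from the separated molecules; the numbers compared are electronic energies at B3LYP-D3(BJ)/def2-SVP; which barrier is the lower is said only for gaps over 1.0 kcal/mol; the geometries come from the gas phase for both media.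

The barriers in the gas phase are 19.4 kcal/mol for the fluoro member and 18.2 kcal/mol for the bromo member: the bromo member has the lower barrier, by 1.2 kcal/mol.

In a conductor-like polarizable continuum model of toluene the barrier is 19.2 kcal/mol for the fluoro member and 18.0 kcal/mol for the bromo member; the bromo member's is the lower by 1.2 kcal/mol.

The change from the gas phase to the conductor-like model of toluene moves the fluoro member's barrier by -0.2 kcal/mol and the bromo member's by -0.2 kcal/mol: taken as the bromo member's barrier less the fluoro member's, the gap is -1.2 kcal/mol before the change and after, the same to the tenth.

Among 210 counted pairs that 233 reactions of the class form, a single barrier moves by a median of 0.3 kcal/mol, the gap of a pair by a median of 0.2 kcal/mol, signs left aside; eight of ten gaps stay within 0.5 kcal/mol; of the 135 pairs with a called gap in the gas phase the order is the same in the conductor-like model of toluene for 126, the other way round for none and too close to call for 9; this pair is among those counted.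

As for a further pair of this class, what the gap is in the gas phase serves as the estimate in the conductor-like model of toluene, and eight of ten stay within 0.5 kcal/mol of that; a single barrier moves further, though by less than twice as much: 0.3 kcal/mol in the median against 0.2 kcal/mol; what is counted is what the change of medium does to a pair's gap, not the error of the continuum model.

With 0.0 kcal/mol, the move of this pair's gap lies within the allowance of 0.5 kcal/mol; the pair's order holds: the bromo member has the lower barrier in the gas phase and in the conductor-like model of toluene.

How often such an estimate holds was counted on some computed cases of the class; for further cases it may hold less often.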